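Here is the step on the board: `C[C:6](C)=[CH:1]O.C[CH2:3][CH:2]=O>>C[C:6](C)([CH:1](O)[CH:2]=O)[CH2:3]C`. The forecaster pictured a single concerted insertion, with the double bond of the enol slipping into the carbon-carbon single bond of the aldehyde. Read the labels with me. C2 is the carbonyl carbon, C3 the methylene carbon of the ethyl group, C1 the enol carbon bearing the hydroxyl group, and C6 the enol carbon bearing two methyl groups. C3-C2 breaks, C2-C1 forms and C3-C6 forms.

How costly should that be? The forecaster judged a four-centre transfer of a saturated alkyl group to be thermally very unfavourable. It reasoned that the alkyl group had no lone pair or pi system to help it bridge the gap. The forecaster mistakenly reasoned that the hydroxyl group would make C1 the nucleophilic end reaching for C2 (an enol's nucleophilic end is the far carbon, here C6), but it judged the migration of C3 to be the expensive part. The forecaster concluded that the barrier should stand above those of ordinary pericyclic processes.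

And where on the path should the saddle point sit? The forecaster expected a step between thermoneutral and somewhat exothermic, because two new single bonds would replace one single bond and one pi bond. It concluded that the transition state should be central. It expected the breaking C3-C2 to be slightly longer than the forming C2-C1 at that point.

Now you can open the calculation. Partner A is `C[CH2:3][CH:2]=O`, which bears C2 and C3, and partner B is `C[C:6](C)=[CH:1]O`, which bears C1 and C6. What moves at the saddle point? The calculation finds a single imaginary frequency of 611i cm-1, and of the stretching of the three forming and breaking bonds in the imaginary mode, C3-C2 makes up 79%.

Take the bond that breaks. The computed path starts from C3-C2 at 1.51 Å at the reactant end of the path and reaches C3-C2 at 2.02 Å at the transition state. The forecast of 2.15 Å for C3-C2 is 0.13 Å longer than the calculated value and counts as a hit.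

Now the forming bond, where the path ends with C2-C1 at 1.53 Å at the product end of the path and the optimised saddle point has C2-C1 at 1.59 Å at the transition state. As to that distance, the forecast of 2.05 Å for C2-C1 is 0.46 Å longer than the calculated value. The remaining new bond shows C3-C6 at 2.55 Å.

How far has each bond come? For this question, the charges are IAO charges and the bond orders are of Wiberg's kind, in the IAO basis, at B3LYP-D3(BJ)/def2-SVP. The saddle point carries a C2-C1 bond order of 0.80 at the transition state, a C3-C2 bond order of 0.51 and a C3-C6 bond order of 0.24. C2-C1 has made 83% of its change in bond order, and C3-C2 has made 50% of its change in bond order. C3-C6 has made 24% of its change in bond order. On average the three forming and breaking bonds stand at 52% of their change in bond order, with a synchronicity of 0.71 at the transition state. The blind forecast that the transition state would be central holds: the transition state is central. Along the path C3-C2 lags behind C2-C1, and along the path C3-C6 lags behind C2-C1.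

What do the atoms carry? The carbonyl carbon has 0.27 e on C2 at the reactant end of the path and 0.17 e on C2 at the transition state. The carbon with the two methyl groups has -0.01 e on C6 at the reactant end of the path and 0.17 e on C6 at the transition state. And the frontier orbitals? The gap from the HOMO of partner A to the LUMO of partner B at B3LYP-D3(BJ)/def2-SVP, 8.2 eV, is larger than the gap from the HOMO of partner B to the LUMO of partner A at B3LYP-D3(BJ)/def2-SVP, 5.0 eV.

What does all this cost you in energy? From here on, energies are given in electronic energy at ωB97M-V/def2-TZVP//B3LYP-D3(BJ)/def2-SVP in the gas phase, unless something else is named, and a barrier is counted from the complex of the two partners. The step comes with a reaction energy of -12.3 kcal/mol in electronic energy between the minima at the two ends of the path at ωB97M-V/def2-TZVP//B3LYP-D3(BJ)/def2-SVP in the gas phase. Now split the cost between the partners: the 70.9 kcal/mol of electronic energy to distort partner A, the 24.9 kcal/mol of electronic energy to distort partner B and the electronic interaction energy of -34.9 kcal/mol between them add up to the barrier of 60.9 kcal/mol in electronic energy above the separated molecules at B3LYP-D3(BJ)/def2-SVP in the gas phase. The climb itself comes out as a barrier in electronic energy above the complex of the two partners at ωB97M-V/def2-TZVP//B3LYP-D3(BJ)/def2-SVP in the gas phase that comes to 71.9 kcal/mol. The blind forecast of 62.0 kcal/mol for the barrier in electronic energy above the complex of the two partners at ωB97M-V/def2-TZVP//B3LYP-D3(BJ)/def2-SVP in the gas phase lies 9.9 kcal/mol under the calculated value.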